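How far does the barrier of the step `COC/[CH:5]=[CH:7]/[CH:8]=[CH2:4].O=C[C:1](Cl)=[CH2:3]>>COC[C@H:5]1[CH:7]=[CH:8][CH2:4][CH2:3][C@@:1]1(Cl)C=O` differ from level to level?

Two bonds have to be made, C4-C3 and C5-C1. C4 and C3 are the methylene ends of the two molecules. C5 carries a methoxymethyl group, and C1 carries chlorine and a formyl group. The drawing shows no bond that breaks outright. C3-C1 drops to a single bond, and so do C4-C8 and C7-C5. C8-C7 rises to a double bond. The drawn product holds a six-membered ring of C5, C7, C8, C4, C3 and C1, with its ring double bond between C7 and C8. The step drawn here, read from left to right, is a Diels-Alder reaction.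

The saddle point and the minima on both sides were optimised at B3LYP-D3(BJ)/def2-SVP, and every other level is a single point on those geometries. At the saddle point the reacting atoms form a ring of six atoms, and the arrangement is endo. What does the dispersion term do to the barrier? What does each other level do to it? And how high is the barrier at each level? The setting, unless another is named: electronic energy, B3LYP-D3(BJ)/def2-SVP, the gas phase, with a barrier measured from the separated molecules.

The dispersion term comes first: at B3LYP-D3(BJ)/def2-SVP, in electronic energy, the D3(BJ) dispersion term lowers the barrier, counted from the separated molecules, by 11.0 kcal/mol. Next is a change of basis set: going from B3LYP-D3(BJ)/def2-SVP to B3LYP-D3(BJ)/6-31G(d)//B3LYP-D3(BJ)/def2-SVP, in electronic energy in the gas phase, moves the barrier, counted from the separated molecules, by 0.3 kcal/mol: the two values count as about the same. A second functional then enters, with two basis sets. For the one, going from B3LYP-D3(BJ)/def2-SVP to M06-2X/6-311+G(d,p)//B3LYP-D3(BJ)/def2-SVP, in electronic energy in the gas phase, raises the barrier, counted from the separated molecules, by 4.6 kcal/mol. For the other, going from B3LYP-D3(BJ)/def2-SVP to M06-2X/def2-TZVP//B3LYP-D3(BJ)/def2-SVP, in electronic energy in the gas phase, raises the barrier, counted from the separated molecules, by 6.9 kcal/mol. A third functional remains, on the basis set of the geometry's own level: going from B3LYP-D3(BJ)/def2-SVP to PBE0-D3(BJ)/def2-SVP//B3LYP-D3(BJ)/def2-SVP, in electronic energy in the gas phase, lowers the barrier, counted from the separated molecules, by 1.5 kcal/mol.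

Now the barriers themselves, in the same order of levels: with the saddle point and the minima on both sides kept as optimised at B3LYP-D3(BJ)/def2-SVP, the barrier in electronic energy above the separated molecules in the gas phase comes to 6.8 kcal/mol at B3LYP-D3(BJ)/def2-SVP, 17.8 kcal/mol at B3LYP/def2-SVP, 6.5 kcal/mol at B3LYP-D3(BJ)/6-31G(d), 11.4 kcal/mol at M06-2X/6-311+G(d,p), 13.7 kcal/mol at M06-2X/def2-TZVP and 5.3 kcal/mol at PBE0-D3(BJ)/def2-SVP.

Now the reaction energies, taken in that order too. The step to `COC[C@H]1C=CCC[C@@]1(Cl)C=O` carries a reaction energy of -48.7 kcal/mol between the separate, relaxed molecules of the two sides, in electronic energy at B3LYP-D3(BJ)/def2-SVP in the gas phase. The next two levels give a reaction energy of -36.9 kcal/mol between the separate, relaxed molecules of the two sides, in electronic energy at B3LYP/def2-SVP//B3LYP-D3(BJ)/def2-SVP in the gas phase and a reaction energy of -48.2 kcal/mol between the separate, relaxed molecules of the two sides, in electronic energy at B3LYP-D3(BJ)/6-31G(d)//B3LYP-D3(BJ)/def2-SVP in the gas phase. The pair after them gives a reaction energy of -50.8 kcal/mol between the separate, relaxed molecules of the two sides, in electronic energy at M06-2X/6-311+G(d,p)//B3LYP-D3(BJ)/def2-SVP in the gas phase and a reaction energy of -47.0 kcal/mol between the separate, relaxed molecules of the two sides, in electronic energy at M06-2X/def2-TZVP//B3LYP-D3(BJ)/def2-SVP in the gas phase. The remaining level gives a reaction energy of -58.2 kcal/mol between the separate, relaxed molecules of the two sides, in electronic energy at PBE0-D3(BJ)/def2-SVP//B3LYP-D3(BJ)/def2-SVP in the gas phase.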